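The forecaster thought at once of a strong internal base when it saw the drawn reaction. The reaction as drawn is `C[C:1](C)([S@@+:2](c1ccccc1F)[CH2-:6])[CH3:4]>>Fc1ccccc1[S:2][CH3:6].C[C:1](C)=[CH2:4]`. C6 bears the negative formal charge and is bonded to S2, which bears the positive one. S2 also holds the fluorinated aryl ring and C1, the quaternary carbon of a tert-butyl group. C4 is one of the methyl carbons on C1, and it carries H4. H4-C6 forms, H4-C4 and C1-S2 break, and C4-C1 rises to a double bond. On the right stand a sulfide, whose methyl group is built from C6 and H4, and an alkene. As drawn, from left to right, this step is an alpha',beta elimination of a free sulfonium ylide over five centres, the ylide carbon taking the beta hydrogen, giving an alkene and a sulfide.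

How high should the climb be? The forecaster reasoned that the ylide carbon stood right next to the beta hydrogens. It reasoned that the step would be strongly exothermic, with two closed-shell neutrals formed from a charge-separated ylide. In the forecaster's view the barrier should lie above that of a free proton transfer and below that of a typical thermal elimination.

And the transition state? The forecaster expected it to be early. It pictured the hydrogen transfer as partly made. The forecaster guessed a separate length for H4-C4 and for H4-C6 at that point.

The energies come next. For all of them, unless the sentence names something else, read every energy as electronic energy at ωB97X-D/def2-TZVP on geometries from B3LYP-D3(BJ)/def2-SVP in the gas phase and every barrier as measured from the reactant at its lowest located minimum. Across the whole step the calculation has a reaction energy that comes to -31.0 kcal/mol in electronic energy between the separate, relaxed molecules of the two sides at ωB97X-D/def2-TZVP//B3LYP-D3(BJ)/def2-SVP in the gas phase. What stands between the two ends? The barrier in electronic energy above the reactant at its lowest located minimum in the gas phase, always with the saddle point and the minima on both sides as optimised at B3LYP-D3(BJ)/def2-SVP, comes to 9.2 kcal/mol at B3LYP-D3(BJ)/def2-SVP, 10.6 kcal/mol at B3LYP-D3(BJ)/6-31G(d), 18.9 kcal/mol at M06-2X/def2-TZVP, 16.5 kcal/mol at ωB97X-D/6-311+G(d,p) and 18.8 kcal/mol at ωB97X-D/def2-TZVP. The blind forecast of 23.0 kcal/mol for the barrier in electronic energy above the reactant at its lowest located minimum at ωB97X-D/def2-TZVP//B3LYP-D3(BJ)/def2-SVP in the gas phase lies 4.2 kcal/mol over the calculated value.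

What do the optimised structures say about the moving hydrogen? Take the bond that H4 leaves. The path opens with H4-C4 at 1.10 Å at the reactant end of the path, and the saddle point has H4-C4 at 1.20 Å at the transition state. The forecast of 1.30 Å for H4-C4 is 0.10 Å longer than the calculated value and counts as a hit.

Now take the bond that H4 enters. The path closes with H4-C6 at 1.10 Å at the product end of the path, and the saddle point has H4-C6 at 1.76 Å at the transition state. The forecast of 1.48 Å for H4-C6 is 0.28 Å shorter than the calculated value.

The carbon-sulfur bond remains to be read. The path opens with C1-S2 at 1.92 Å at the reactant end of the path, and the saddle point has C1-S2 at 2.46 Å at the transition state.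

How far has each bond come, and where has the charge gone? The bond orders are of Wiberg's kind, in the IAO basis and the charges are IAO charges, at B3LYP-D3(BJ)/def2-SVP. The saddle point carries a bond order of 0.23 for H4-C6 at the transition state, a bond order of 0.71 for H4-C4 and a bond order of 0.34 for C1-S2. Alongside them stands a bond order of 1.21 for C4-C1.

Charge is read atom by atom, each beside its value in the reactant. On the sulfur the path opens with 0.71 e on S2 at the reactant end of the path, and the saddle point has 0.45 e on S2 at the transition state. On the ylide carbon the path opens with -0.80 e on C6 at the reactant end of the path, and the saddle point has -0.65 e on C6 at the transition state.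

Where, then, does the saddle point stand on the path? Counted bond by bond, H4-C6 has made 24% of its change in bond order, and H4-C4 has made 26% of its change in bond order. C1-S2 has made 57% of its change in bond order. At the transition state, C1-S2 is further along than H4-C4. Across the step, the three forming and breaking bonds have made 35% of their change in bond order on average at the transition state, and the calculation has a synchronicity of 0.70 at the transition state. The blind forecast that the transition state would be early holds: the transition state is early.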